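The chain in `O=[N+]([O-])c1cccc([C:2]#[N+:3][N-:1][C:9](C(F)(F)F)=[CH2:8])c1>>O=[N+]([O-])c1cccc([C:2]2=[N:3][N:1]=[C:9](C(F)(F)F)[CH2:8]2)c1` carries its substituents at C2 and C9. C2, at one terminus, bears an aromatic ring with a nitro group in the meta position. C9 bears a trifluoromethyl group and is doubly bonded to C8, a methylene end with two hydrogens and no substituent. Between these centres stand N3, formally positive and triply bonded to C2, and N1, formally negative and singly bonded to C9. The product holds a five-membered ring and no formal charges outside the nitro group. The new bond is C2-C8. C9-C8 drops to a single bond and N1-C9 rises to a double bond, while C2-N3 is drawn as a double bond on the right of the arrow.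

The step drawn here, read from left to right, is a 1,5-electrocyclisation of an N-vinyl nitrile imine.

How high does the path climb on the way to this ring? What becomes of that height when the energy method is exchanged on unchanged geometries? And where does the step end? One saddle point can carry several barrier numbers, and each is defined by the terms stated with it. The terms come here: what follows is electronic energy at ωB97M-V/def2-TZVP on geometries from B3LYP-D3(BJ)/def2-SVP in the gas phase, with each barrier counted from the reactant at its lowest located minimum, wherever nothing else is named. The calculation finds a barrier of 15.1 kcal/mol at ωB97M-V/def2-TZVP//B3LYP-D3(BJ)/def2-SVP in the gas phase, in electronic energy, above the reactant at its lowest located minimum for this closure.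

The structures can now stay fixed while the method of the energy is exchanged. The barrier in electronic energy above the reactant at its lowest located minimum in the gas phase, always with the saddle point and the minima on both sides as optimised at B3LYP-D3(BJ)/def2-SVP, comes to 20.0 kcal/mol at B3LYP-D3(BJ)/def2-SVP, 19.0 kcal/mol at B3LYP/6-31G(d), 16.5 kcal/mol at ωB97X-D/6-311+G(d,p) and 15.1 kcal/mol at ωB97M-V/def2-TZVP. One of these exchanges can be stated as a shift against the level of the geometries themselves: in electronic energy in the gas phase, the change from B3LYP-D3(BJ)/def2-SVP to ωB97X-D/6-311+G(d,p)//B3LYP-D3(BJ)/def2-SVP lowers the barrier, counted from the reactant at its lowest located minimum, by 3.5 kcal/mol.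

What remains is where the step leads, the neutral ring on the right of the arrow. The closure has a reaction energy of -37.9 kcal/mol at B3LYP-D3(BJ)/def2-SVP in the gas phase, in electronic energy, between the minima at the two ends of the path. It also has a reaction energy of -49.4 kcal/mol at ωB97M-V/def2-TZVP//B3LYP-D3(BJ)/def2-SVP in the gas phase, in electronic energy, between the minima at the two ends of the path.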